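In `[N-:5]=[N+:6]=[O:8].CCC/[CH:2]=[CH:3]/C>>CCC[C@@H:2]1[N:5]=[N:6][O:8][C@H:3]1C` two bonds have to be made, O8-C3 and N5-C2, and no bond is broken outright. The step drawn here, read from left to right, is a 1,3-dipolar cycloaddition of nitrous oxide to an alkene. On the left stand two molecules. Nitrous oxide is a chain of three atoms, N5, N6 and O8, drawn with a double bond on each side of the central N6, a formal plus charge on N6 and a formal minus charge on N5. The other molecule is an open-chain alkene of six carbons, drawn trans, with the double bond between C2 and C3. C2 carries a propyl group and one hydrogen; C3 carries a methyl group and one hydrogen. On the right stands one neutral molecule, a five-membered ring of C2, N5, N6, O8 and C3. The new bond O8-C3 puts the oxygen end of the chain on the methyl-bearing carbon, and the new bond N5-C2 puts the nitrogen end on the propyl-bearing carbon. O8-N6 drops to a single bond, and C3-C2 drops to a single bond. C2 and C3 are both stereocentres in the ring as drawn. Electronic energies in the gas phase are used throughout; a reaction energy is the difference between the separate, relaxed molecules of the two sides; the two levels differ in how the energy is computed, not in the structures: the geometries are those of B3LYP-D3(BJ)/def2-SVP. This step's reaction energy is -9.6 kcal/mol at B3LYP-D3(BJ)/def2-SVP and -14.3 kcal/mol at ωB97M-V/def2-TZVP; the shift is -4.7 kcal/mol. In this class, with 284 steps counted, the same change of level shifts the reaction energy by -4.8 kcal/mol in the median, by -6.0 kcal/mol to -3.9 kcal/mol in eight of ten; among those counted, this step lies inside that span. For a further step in this class, take 4.8 kcal/mol off the value at B3LYP-D3(BJ)/def2-SVP, and the result estimates that step's reaction energy at ωB97M-V/def2-TZVP, with a margin of 1.2 kcal/mol, as far as that span reaches from the median; it is the shift's spread that the margin measures: how near either level comes to the true value is another matter. For this step the rule yields -9.6 kcal/mol less 4.8 kcal/mol, that is -14.4 kcal/mol; the value computed at ωB97M-V/def2-TZVP is -14.3 kcal/mol, 0.1 kcal/mol away, inside the margin; if the 4.8 kcal/mol is left out, the gap comes to 4.7 kcal/mol.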